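The case to discuss is `Clc1ccc([N:8]=[N+:5]=[N-:7])cc1.C[C:4]#[C:6]Br>>C[c:4]1[n:7][n:5][n:8](-c2ccc(Cl)cc2)[c:6]1Br`. On the azide, N8 carries the chlorophenyl ring, N5 is the central nitrogen with a formal positive charge, and N7 is the terminal nitrogen with a formal negative charge. On the alkyne, C4 carries a methyl group and C6 carries a bromine atom, so each alkyne carbon bears a different group. In the product as drawn, N8-C6 and N7-C4 are new bonds, and the five-membered ring places the chlorophenyl-bearing N8 next to the bromine-bearing C6.

The step drawn here, read from left to right, is a 1,3-dipolar cycloaddition of an azide to an alkyne.

How high does the barrier of this step stand? And how many numbers can be quoted for one and the same saddle point, depending on the kind of energy, the level of theory and the medium?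

Barriers are counted from the separated molecules; unless something else is named they are given in electronic energy, in the gas phase, at ωB97M-V/def2-TZVP//B3LYP-D3(BJ)/def2-SVP. The calculation assigns the saddle point a barrier of 21.2 kcal/mol in electronic energy above the separated molecules at ωB97M-V/def2-TZVP//B3LYP-D3(BJ)/def2-SVP in the gas phase.

The same saddle point can be read in other kinds of energy. The next entry is a barrier of 21.7 kcal/mol in electronic energy with zero-point energy above the separated molecules at ωB97M-V/def2-TZVP//B3LYP-D3(BJ)/def2-SVP in the gas phase. Then comes a barrier of 21.5 kcal/mol in enthalpy above the separated molecules at ωB97M-V/def2-TZVP//B3LYP-D3(BJ)/def2-SVP in the gas phase.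

The free energy of activation is the difference in free energy between the transition state and the separated reactants in their standard state. For the step at hand, the calculation has a barrier of 33.0 kcal/mol in free energy (harmonic, 1 atm) above the separated molecules at ωB97M-V/def2-TZVP//B3LYP-D3(BJ)/def2-SVP in the gas phase. How does the treatment of the low modes enter? The step then carries a barrier of 34.2 kcal/mol in free energy (low modes after Grimme, 1 atm) above the separated molecules at ωB97M-V/def2-TZVP//B3LYP-D3(BJ)/def2-SVP in the gas phase. The standard state is the last choice of this kind. Here the step carries a barrier of 31.1 kcal/mol in free energy (harmonic, 1 M) above the separated molecules at ωB97M-V/def2-TZVP//B3LYP-D3(BJ)/def2-SVP in the gas phase, beside a barrier of 32.3 kcal/mol in free energy (low modes after Grimme, 1 M) above the separated molecules at ωB97M-V/def2-TZVP//B3LYP-D3(BJ)/def2-SVP in the gas phase.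

The geometries can stay fixed while the electronic method changes. What does that do to the barrier? With the saddle point and the minima on both sides kept as optimised at B3LYP-D3(BJ)/def2-SVP, the barrier in electronic energy above the separated molecules in the gas phase comes to 15.3 kcal/mol at B3LYP-D3(BJ)/def2-SVP, 18.4 kcal/mol at B3LYP-D3(BJ)/def2-TZVP, 24.3 kcal/mol at M06-2X/def2-TZVP, 23.9 kcal/mol at ωB97X-D/def2-TZVP and 21.2 kcal/mol at ωB97M-V/def2-TZVP.

Each of the other levels can also be set against the one that produced the geometries. Going from B3LYP-D3(BJ)/def2-SVP to B3LYP-D3(BJ)/def2-TZVP//B3LYP-D3(BJ)/def2-SVP, in electronic energy in the gas phase, raises the barrier, counted from the separated molecules, by 3.1 kcal/mol. In the same comparison, going from B3LYP-D3(BJ)/def2-SVP to M06-2X/def2-TZVP//B3LYP-D3(BJ)/def2-SVP, in electronic energy in the gas phase, raises the barrier, counted from the separated molecules, by 9.0 kcal/mol. Likewise, going from B3LYP-D3(BJ)/def2-SVP to ωB97X-D/def2-TZVP//B3LYP-D3(BJ)/def2-SVP, in electronic energy in the gas phase, raises the barrier, counted from the separated molecules, by 8.6 kcal/mol.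

What remains is the medium, with two solvents in two continuum models each. Going from the gas phase to a conductor-like polarizable continuum model of toluene at B3LYP-D3(BJ)/def2-SVP, in electronic energy, raises the barrier, counted from the separated molecules, by 1.1 kcal/mol, and going from the gas phase to the SMD (solvation model based on density) continuum model of toluene at B3LYP-D3(BJ)/def2-SVP, in electronic energy, moves the barrier, counted from the separated molecules, by 0.1 kcal/mol, which counts as about the same. The second solvent completes the comparison: going from the gas phase to a conductor-like polarizable continuum model of acetonitrile at B3LYP-D3(BJ)/def2-SVP, in electronic energy, raises the barrier, counted from the separated molecules, by 1.9 kcal/mol, and going from the gas phase to the SMD (solvation model based on density) continuum model of acetonitrile at B3LYP-D3(BJ)/def2-SVP, in electronic energy, moves the barrier, counted from the separated molecules, by 1.0 kcal/mol, which counts as about the same.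

Where the step leads is the last question. It ends at the product, with a reaction energy of -64.3 kcal/mol in electronic energy between the minima at the two ends of the path at B3LYP-D3(BJ)/def2-SVP in the gas phase and a reaction energy of -67.6 kcal/mol in electronic energy between the minima at the two ends of the path at ωB97M-V/def2-TZVP//B3LYP-D3(BJ)/def2-SVP in the gas phase.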